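`CC(C)(C)[c:9]1[n:10][n:2][cH:8][n:5][n:4]1.[CH:1]#[CH:11]>>CC(C)(C)[C@:9]12[N:10]=[N:2][C@H:8]([N:5]=[N:4]1)[CH:11]=[CH:1]2`

`CC(C)(C)[c:9]1[n:10][n:2][cH:8][n:5][n:4]1.C[C:11]#[CH:1]>>CC(C)(C)[C@:9]12[N:10]=[N:2][C@H:8]([N:5]=[N:4]1)[C:11](C)=[CH:1]2`

The two reactions drawn here belong to one class: read from left to right, each is a Diels-Alder reaction of an azine with an alkyne.

In the hydrogen member and the methyl member alike, the azine is the same molecule, a tetrazine: a six-membered ring of four nitrogen atoms and two carbon atoms, with a tert-butyl group on one of the carbons. C9 carries that tert-butyl group and C8 a hydrogen. C9 is bonded to N4 and N10, C8 to N2 and N5, while N4 is joined to N5 and N10 to N2. The alkyne carbons are C1 and C11; the alkyne is ethyne in the hydrogen member and propyne in the methyl member. In both reactions two bonds form across the ring, C9-C1 and C8-C11, and no bond breaks. The triple bond C1-C11 drops to a double bond. C9-N4, C9-N10, N5-C8 and N2-C8 drop to single bonds, and N4-N5 and N10-N2 rise to double bonds. The one group that is changed stands on C11, an atom that gains a bond: hydrogen in the hydrogen member, methyl in the methyl member. C1 carries hydrogen in both. Each product is a bicycle with C9 and C8 as bridgeheads, linked by three two-atom bridges: N10-N2, N4-N5 and C1-C11. The tert-butyl group stays on C9 and the hydrogen on C8.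

The numbers compared are electronic energies in the gas phase; both levels use one set of geometries, optimised at B3LYP-D3(BJ)/def2-SVP; either member's barrier starts from the separated molecules; at 1.0 kcal/mol or less a gap counts as too close to call. At B3LYP/def2-SVP, the hydrogen member has a barrier of 21.8 kcal/mol and the methyl member one of 23.2 kcal/mol; the hydrogen member's is the lower by 1.4 kcal/mol. At B3LYP-D3(BJ)/def2-SVP the calculation gives 13.9 kcal/mol for the hydrogen member and 14.1 kcal/mol for the methyl member; with 0.2 kcal/mol between the two, the barriers are too close to call. The change from B3LYP/def2-SVP to B3LYP-D3(BJ)/def2-SVP moves the hydrogen member's barrier by -7.9 kcal/mol and the methyl member's by -9.1 kcal/mol: the gap (the methyl member's barrier less the hydrogen member's) goes from +1.4 kcal/mol to +0.2 kcal/mol and so moves by 1.2 kcal/mol. Taking the counted pairs of the class together, 50 pairs of 50 reactions, the same change of level moves a barrier by 8.0 kcal/mol in the median and a pair's gap by 0.9 kcal/mol, sizes without sign; eight of ten gaps move by 1.2 kcal/mol or less; counted over the 28 pairs whose gap is called at B3LYP/def2-SVP: the same order at B3LYP-D3(BJ)/def2-SVP in 15, the other order in none, too close to call in 13; the count takes in this pair too. For a further pair of this class, what the gap is at B3LYP/def2-SVP serves as the estimate at B3LYP-D3(BJ)/def2-SVP, and eight of ten stay within 1.2 kcal/mol of that; a barrier by itself moves by 8.0 kcal/mol in the median, at least twice as far as a gap (0.9 kcal/mol); how true either level is lies outside these numbers. This pair's gap moves by 1.2 kcal/mol, within the allowance of 1.2 kcal/mol; the pair's order, called at B3LYP/def2-SVP, comes too close to call at B3LYP-D3(BJ)/def2-SVP.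

How often such an estimate holds was counted on some computed cases of the class; for further cases it may hold less often.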